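How does this step run, `C[N-:1][N+:3]#[C:5]C(F)(F)F.C[C:9](c1ccoc1)=[O:8]>>C[N:1]1[N:3]=[C:5](C(F)(F)F)[O:8][C@@:9]1(C)c1ccoc1`, and how high is its barrier?

Start with the drawing. Partner A is `C[N-:1][N+:3]#[C:5]C(F)(F)F`, which bears N1, N3 and C5, and partner B is `C[C:9](=[O:8])c1ccoc1`, which bears O8 and C9. In partner A, N1 carries a methyl group and the formal negative charge, N3 carries the formal positive charge, and C5 carries the trifluoromethyl group. In partner B, C9 carries a methyl group and a furan ring, and O8 is its carbonyl oxygen.

The step drawn here, read from left to right, is a 1,3-dipolar cycloaddition of a nitrile imine to a carbonyl group.

Now compare the two sides. C5-O8 forms, and N1-C9 forms as well. The product holds a five-membered ring. O8-C9 drops to a single bond, and C5-N3, drawn triple on the left, is drawn double on the right. This leaves several questions. Does the path pass through intermediates? How far has each new bond come at the saddle point? Which partner gives electrons, and what does it cost to bend each one into shape?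

Take the path to begin with: the path has a single stage. The optimised saddle point has a single imaginary frequency of 325i cm-1 and 1.93 Å for C5-O8 and 2.35 Å for N1-C9 at the transition state. Toward the product, the path reaches a C5-O8 distance of 1.36 Å at the product end of the path and an N1-C9 distance of 1.49 Å.

How far has each bond come? Bond orders are Wiberg bond orders in the IAO basis and charges are IAO charges, at B3LYP-D3(BJ)/def2-SVP. The bond order of C5-O8 at the transition state, 0.33, is larger than that of N1-C9, 0.20. C5-O8 has covered 32% of the way to its product bond order at the transition state, and N1-C9 has covered 21% of the way to its product bond order. The other ring bonds stand at a bond order of 1.88 for C5-N3, a bond order of 1.52 for O8-C9 and a bond order of 1.52 for N1-N3. On average the two forming bonds stand at 26% of their change in bond order, and this is an early transition state.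

Which partner gives electrons? The calculation finds a net charge of -0.01 e on partner A at the transition state and a net charge of 0.01 e on partner B at the transition state. As for the frontier orbitals, the gap from the HOMO of partner A to the LUMO of partner B at B3LYP-D3(BJ)/def2-SVP, 5.7 eV, is larger than the gap from the HOMO of partner B to the LUMO of partner A at B3LYP-D3(BJ)/def2-SVP, 5.4 eV.

Next come the energies, and energies are given in electronic energy at ωB97M-V/def2-TZVP//B3LYP-D3(BJ)/def2-SVP in the gas phase, unless something else is named, and a barrier is counted from the separated molecules. What does the bending cost? The electronic distortion energy of partner B at B3LYP-D3(BJ)/def2-SVP in the gas phase, 4.2 kcal/mol, is smaller than that of partner A, 18.7 kcal/mol. Against that cost stands an electronic interaction energy of -18.1 kcal/mol between the two distorted partners at the transition state at B3LYP-D3(BJ)/def2-SVP in the gas phase.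

How high is the climb? The calculation puts the step at a 10.1 kcal/mol barrier in electronic energy above the separated molecules at ωB97M-V/def2-TZVP//B3LYP-D3(BJ)/def2-SVP in the gas phase.

And where does the step end? In the calculation, the path closes with a reaction energy in electronic energy between the separate, relaxed molecules of the two sides at ωB97M-V/def2-TZVP//B3LYP-D3(BJ)/def2-SVP in the gas phase that comes to -53.9 kcal/mol.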